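In `O=C[C@H]1C[C@H:5]2[N:9]=[N:3][C@@H:1]1[CH:4]=[N:2]2>>O=C[C@H]1C[CH:5]=[N:2][CH:4]=[CH:1]1.[N:3]#[N:9]`, a formyl group stands on the ring carbon bonded to C1, and a methylene group is bonded to C5. As drawn, from left to right, this step is a retro-Diels-Alder loss of dinitrogen from the bicyclic adduct of an azine and an alkene. The reactant is a bicycle whose bridgehead carbons, C1 and C5, each bear one hydrogen and are joined by three bridges of two atoms each. One bridge is the nitrogen pair N3 and N9, joined by a double bond, with N3 on C1 and N9 on C5. The second is the imine unit, with C4 on C1, N2 on C5 and a double bond between C4 and N2; C4 bears one hydrogen. The third is the saturated pair of the formyl-bearing carbon and the methylene carbon. Every ring of the bicycle has six members. The two bonds C1-N3 and N9-C5 break, and N3-N9 rises to the triple bond of dinitrogen, `N#N`. The other product, `O=C[C@@H]1[CH:1]=[CH:4][N:2]=[CH:5]C1`, is a single six-membered ring: C5-N2 rises to a double bond, C1-C4 rises to a double bond, and N2-C4 drops to a single bond. On geometries from B3LYP-D3(BJ)/def2-SVP throughout: electronic energies in the gas phase, with barriers from the reactant at its lowest located minimum. At B3LYP-D3(BJ)/def2-SVP this step's barrier is 7.3 kcal/mol, at ωB97M-V/def2-TZVP 10.8 kcal/mol: a move by +3.5 kcal/mol. That move has a median of +3.3 kcal/mol in its class (376 steps computed alike) and runs from +2.8 kcal/mol to +3.8 kcal/mol in eight of ten: this step lies inside that span. For a next step of this class computed alike, add the class's median to its barrier at B3LYP-D3(BJ)/def2-SVP and allow 0.5 kcal/mol either way for the barrier at ωB97M-V/def2-TZVP: eight of ten or more of the counted steps lay inside. For this step the sum of 7.3 kcal/mol and the median is 10.6 kcal/mol; the barrier at ωB97M-V/def2-TZVP is 10.8 kcal/mol, 0.2 kcal/mol away, within the allowance; without the median the distance is 3.5 kcal/mol. This step is one of the 376 steps counted.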